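Put yourself where the forecaster stood. It had the two structures, the bonds that change, the level and the medium in front of it, and it had no energy, no distance and no orbital from the calculation. You get the same drawing: `CC(C)(C)[C:3]#[N+:9][N-:4]C.O=[N+]([O-])[CH:5]=[CH2:7]>>CC(C)(C)[C:3]1=[N:9][N:4](C)[C@@H:5]([N+](=O)[O-])[CH2:7]1`. The step drawn here, read from left to right, is a 1,3-dipolar cycloaddition of a nitrile imine to an alkene. Partner A is `C[N-:4][N+:9]#[C:3]C(C)(C)C`, which bears C3, N4 and N9, and partner B is `[CH2:7]=[CH:5][N+](=O)[O-]`, which bears C5 and C7.

Read the drawing with me. C3 carries the tert-butyl group, N4 carries the methyl group, C5 carries the nitro group, and C7 is the methylene end of the alkene. Two bonds form, C3-C7 and N4-C5, and N9 stays between C3 and N4, so a ring of five atoms closes.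

What could you say from that alone? The forecaster judged partner A to be a reactive, high-energy dipole. The forecaster expected the nitro group to lower the empty orbital of partner B and speed the reaction. It expected the tert-butyl group on C3 to offset that acceleration only modestly. It reasoned that a strongly exothermic step should reach its transition state early. The forecaster expected both forming bonds to be long at that point, judged against their final lengths. It guessed one value for the barrier and one distance each for C3-C7 and N4-C5.

Now open the calculation, and begin with the orbitals. Which filled orbital faces which empty one across the smaller gap? Partner A has the HOMO of partner A at -5.7 eV at B3LYP-D3(BJ)/def2-SVP, and partner B has the LUMO of partner B at -2.7 eV at B3LYP-D3(BJ)/def2-SVP. The reverse pairing uses the HOMO of partner B at -8.2 eV at B3LYP-D3(BJ)/def2-SVP and the LUMO of partner A at -0.3 eV at B3LYP-D3(BJ)/def2-SVP. The gap from the HOMO of partner B to the LUMO of partner A at B3LYP-D3(BJ)/def2-SVP, 7.8 eV, is larger than the gap from the HOMO of partner A to the LUMO of partner B at B3LYP-D3(BJ)/def2-SVP, 3.0 eV.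

How much energy is in play? Unless something else is named, an energy here is an electronic energy at PBE0-D3(BJ)/def2-TZVP on geometries from B3LYP-D3(BJ)/def2-SVP in the gas phase and a barrier is counted from the complex of the two partners. Over the whole step the calculation arrives at a reaction energy of -65.4 kcal/mol in electronic energy between the minima at the two ends of the path at PBE0-D3(BJ)/def2-TZVP//B3LYP-D3(BJ)/def2-SVP in the gas phase. And how high is the pass between the two ends? One set of structures, the saddle point and the minima on both sides as optimised at B3LYP-D3(BJ)/def2-SVP, gives a barrier in electronic energy above the complex of the two partners in the gas phase of 2.4 kcal/mol at B3LYP-D3(BJ)/def2-SVP, 1.3 kcal/mol at B3LYP-D3(BJ)/6-31G(d), 3.6 kcal/mol at ωB97X-D/6-311+G(d,p), 4.1 kcal/mol at ωB97X-D/def2-TZVP and 1.0 kcal/mol at PBE0-D3(BJ)/def2-TZVP. The blind forecast of 9.0 kcal/mol for the barrier in electronic energy above the complex of the two partners at PBE0-D3(BJ)/def2-TZVP//B3LYP-D3(BJ)/def2-SVP in the gas phase lies 8.0 kcal/mol over the calculated value.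

Next go to the geometry of the saddle point, one new bond at a time. The optimised structure has a C3-C7 distance of 2.32 Å at the transition state, set against a C3-C7 distance of 1.52 Å at the product end of the path. The blind forecast of 2.18 Å for C3-C7 at the transition state is 0.14 Å shorter than the calculated value and counts as a hit. Now take the nitrogen end of the dipole, where the structure has an N4-C5 distance of 2.51 Å, set against an N4-C5 distance of 1.44 Å at the product end of the path. The blind forecast of 2.60 Å for N4-C5 at the transition state is 0.09 Å longer than the calculated value and counts as a hit.

What do the electrons say at that point? Charges are IAO charges and bond orders are Wiberg bond orders in the IAO basis, at B3LYP-D3(BJ)/def2-SVP. Start with the bonds that the partners bring along: there you see a C3-N9 bond order of 2.08 at the transition state, a C7-C5 bond order of 1.67 and an N4-N9 bond order of 1.49. Does charge pass between the partners? Partner A has given up 0.16 e of charge at the transition state, and partner B has taken up 0.16 e of charge at the transition state. Then the new bonds: the saddle point has a C3-C7 bond order of 0.24 at the transition state and an N4-C5 bond order of 0.15. C3-C7 has covered 23% of the way to its product bond order, and N4-C5 has covered 13% of the way to its product bond order. The two forming bonds have made 18% of their change in bond order on average, and the calculation assigns a synchronicity of 0.72 at the transition state. Where, then, does the saddle point stand on the path? The blind forecast that the transition state would be early holds: the saddle point is early.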